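What would a forecaster think first on seeing this drawing? Here it is on the board for you: `CN(C)C(=O)c1cc[n:8]cc1.C[CH2:7][Br:9]>>CN(C)C(=O)c1cc[n+:8]([CH2:7]C)cc1.[Br-:9]`. As drawn, from left to right, this step is a Menshutkin-type alkylation of an azine at nitrogen by an alkyl halide. Partner A is `CN(C)C(=O)c1cc[n:8]cc1`, which bears N8, and partner B is `C[CH2:7][Br:9]`, which bears C7 and Br9.

Read the drawing with me before anyone guesses anything. The ring of partner A has six atoms, one of them a nitrogen. That nitrogen is N8, and the dimethylamide group stands on the ring carbon opposite it. In partner B, C7 is the methylene carbon, bonded to a methyl group and to Br9. Which bonds change? One forms, N8-C7, and one breaks, C7-Br9. On the right you see N8 with a formal positive charge in its ring, and Br9 alone as a bromide anion.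

Now follow the forecaster. The forecaster pictured N8 attacking C7 from the back side as Br9 leaves. It reasoned that the carbonyl across the ring would draw on the lone pair of N8. It thought the amide nitrogen would soften that pull, and it judged N8 to be a slightly weakened nucleophile all the same. Such a nucleophile should meet a modestly raised barrier. The methyl group on C7 was thought to disfavour the back-side approach slightly and to raise the barrier a bit further. Bromide should be a good leaving group, and that should keep the barrier from being high. The forecaster concluded with one figure for the barrier. And the geometry? The forecaster expected C7-Br9 to be clearly stretched at the transition state, and it expected N8-C7 to be still well beyond its final length. The forecaster guessed one length for each of the two bonds. It judged the transition state to be central.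

So how high is the climb? Now to the calculation: what follows is enthalpy at ωB97M-V/def2-TZVP on geometries from B3LYP-D3(BJ)/ma-def2-SVP (with p functions on hydrogen) in a conductor-like polarizable continuum model of acetonitrile wherever nothing else is named, with each barrier counted from the separated molecules; the geometries were optimised in that medium too. Keeping the structures of the saddle point and of the minima on both sides as B3LYP-D3(BJ)/ma-def2-SVP (with p functions on hydrogen) gave them, the barrier in enthalpy above the separated molecules in a conductor-like polarizable continuum model of acetonitrile is 12.3 kcal/mol at B3LYP-D3(BJ)/ma-def2-SVP (with p functions on hydrogen), 13.3 kcal/mol at B3LYP-D3(BJ)/def2-TZVP, 18.5 kcal/mol at M06-2X/def2-TZVP, 18.3 kcal/mol at ωB97X-D/def2-TZVP and 18.0 kcal/mol at ωB97M-V/def2-TZVP. The blind forecast of 23.0 kcal/mol for the barrier in enthalpy above the separated molecules at ωB97M-V/def2-TZVP//B3LYP-D3(BJ)/ma-def2-SVP (with p functions on hydrogen) in a conductor-like polarizable continuum model of acetonitrile came out 5.0 kcal/mol too high.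

What does the medium do to that climb? Going from the gas phase to a conductor-like polarizable continuum model of acetonitrile at B3LYP-D3(BJ)/ma-def2-SVP (with p functions on hydrogen), both on the geometries optimised in a conductor-like polarizable continuum model of acetonitrile, in electronic energy, lowers the barrier, counted from the separated molecules, by 7.5 kcal/mol. Between the two sides of the step the calculation gives a reaction energy in enthalpy between the separate, relaxed molecules of the two sides at ωB97M-V/def2-TZVP//B3LYP-D3(BJ)/ma-def2-SVP (with p functions on hydrogen) in a conductor-like polarizable continuum model of acetonitrile that comes to -14.1 kcal/mol.

Now you can turn from energies to the atoms themselves. Along the path the bonds change in one stage. Take the bond that breaks. In the optimised structures you find C7-Br9 at 1.99 Å at the reactant end of the path and C7-Br9 at 2.50 Å at the transition state. The forecast of 2.45 Å for C7-Br9 came out 0.05 Å too short, which counts as a hit. And the bond that forms? The same structures show N8-C7 at 1.49 Å at the product end of the path and N8-C7 at 2.23 Å at the transition state. The forecast of 2.05 Å for N8-C7 came out 0.18 Å too short.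

Where have the electrons gone? Here is the bookkeeping: the bond orders are of Wiberg's kind, in the IAO basis and the charges are IAO charges, at B3LYP-D3(BJ)/ma-def2-SVP (with p functions on hydrogen). Where does the charge sit? Compare N8 with a charge of -0.32 e at the reactant end of the path with N8 with a charge of -0.20 e at the transition state. Now compare Br9 with a charge of -0.15 e at the reactant end of the path with Br9 with a charge of -0.63 e at the transition state. Counted by molecule, partner A has given up 0.23 e of charge at the transition state, and partner B has taken up 0.23 e of charge at the transition state.

How far have the bonds come? The saddle point carries N8-C7 with a bond order of 0.29 at the transition state and C7-Br9 with a bond order of 0.47. As progress, N8-C7 has covered 31% of the way to its product bond order, and C7-Br9 has covered 51% of the way to its product bond order. The two forming and breaking bonds have made 41% of their change in bond order on average, and the structure has a synchronicity of 0.76 at the transition state. The blind forecast that the transition state would be central holds: this is a central transition state.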